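The bonds to be made and broken are named by their atom labels in the reaction as drawn: `Fc1cccc(/[N:9]=[CH:2]/[CH:3]=[N+:5]=[N-:8])c1>>Fc1cccc(-[n:9]2[n:8][n:5][cH:3][cH:2]2)c1`. As drawn, from left to right, this step is a ring closure of an alpha-diazoimine to a 1,2,3-triazole. Only N9-N8 is new on the product side, and no pair of bonded atoms comes apart. The reactant is an open chain of five heavy atoms with an aryl group at one end. N9 bears a meta-fluorophenyl group and is double-bonded to C2, which is singly bonded to C3. C2 and C3 each carry one hydrogen. C3 is the carbon of the diazo group, in which N5 stands in the middle with a formal positive charge and N8 stands at the end with a formal negative charge and no substituent. The new bond joins the two ends of that chain, the imine nitrogen N9 and the terminal nitrogen N8. The product is a triazole with no formal charges, a ring of five atoms, three of them nitrogen and two carbon, and it has the aryl group on a ring nitrogen. With the ring written in localised bonds, N9-C2 and C3-N5 drop to single bonds and C2-C3 rises to a double bond. Both levels are run on one set of geometries, from B3LYP-D3(BJ)/def2-SVP; the comparison is of electronic energies in the gas phase; a reaction energy is the difference between the reactant and the product, each at its lowest located minimum. For this step the calculation gives a reaction energy of -17.5 kcal/mol at B3LYP-D3(BJ)/def2-SVP and of -15.2 kcal/mol at B3LYP-D3(BJ)/def2-TZVP; that is a shift of +2.3 kcal/mol. In this class, with 92 steps counted, the same change of level shifts the reaction energy by +2.3 kcal/mol in the median, by +1.9 kcal/mol to +2.8 kcal/mol in eight of ten; among those counted, this step lies inside that span. As to a further step of the class, add 2.3 kcal/mol to its reaction energy at B3LYP-D3(BJ)/def2-SVP to estimate the one at B3LYP-D3(BJ)/def2-TZVP; 0.5 kcal/mol is the margin, that span's farthest reach from its median; what the margin covers is the shift's spread among the counted steps, not the error of either level. Worked on this step, -17.5 kcal/mol plus 2.3 kcal/mol makes -15.2 kcal/mol: the value at B3LYP-D3(BJ)/def2-TZVP, to the tenth.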